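Start with the drawing: `C/[N:6]=[N+:8](\C)[N-:9]C1CCC1.C[C:7]#[CH:2]>>C[N:6]1[N:8](C)[N:9](C2CCC2)[C:7](C)=[CH:2]1`. On the three-nitrogen chain `C/[N:6]=[N+:8](\C)[N-:9]C1CCC1`, N6 and N8 each carry a methyl group and N9 carries a cyclobutyl ring. N8 bears the formal positive charge and N9 the formal negative one. On the alkyne `[CH:2]#[C:7]C`, C2 carries a hydrogen and C7 a methyl group. Which bonds must form? N6-C2 and N9-C7, and these close a five-membered ring of N6, N8, N9, C7 and C2.

Now make the one change: replace the methyl group on C7 by a trifluoromethyl group, and you have `[CH:2]#[C:7]C(F)(F)F`. Everything else stays as drawn. Notice where the change sits. C7 is itself a reacting atom, and it ends up bonded to N9.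

What would you expect from these structures alone? The forecaster reasoned that the chain would be electron-rich and that its highest filled orbital would interact mainly with the lowest empty orbital of the alkyne. A methyl group should push that empty orbital up. A trifluoromethyl group should pull it down and, the forecaster assumed, should make C7 the more electrophilic carbon, which is probably a mistake, as in such an alkyne that is normally the terminal carbon, C2. On the forecaster's assumption, C7 would then suit the anionic N9. The forecaster expected the trifluoromethyl member to have the lower barrier, and it guessed a size for the gap.

Unless something else is named, an energy here is an electronic energy at ωB97M-V/def2-TZVP on geometries from B3LYP-D3(BJ)/def2-SVP in the gas phase and a barrier is counted from the separated molecules. On the direction of the effect: the blind forecast that the trifluoromethyl member would have the lower barrier holds: the barrier in electronic energy above the separated molecules at ωB97M-V/def2-TZVP//B3LYP-D3(BJ)/def2-SVP in the gas phase for the trifluoromethyl member, 11.4 kcal/mol, is lower than that for the methyl member, 19.4 kcal/mol. The blind forecast of 4.0 kcal/mol for the gap by which the trifluoromethyl member would lie below the other, both barriers taken in electronic energy above the separated molecules at ωB97M-V/def2-TZVP//B3LYP-D3(BJ)/def2-SVP in the gas phase, came out 4.0 kcal/mol too small. Read from one member to the other, the barrier in electronic energy above the separated molecules at ωB97M-V/def2-TZVP//B3LYP-D3(BJ)/def2-SVP in the gas phase of the methyl member lies 8.0 kcal/mol above that of the trifluoromethyl member.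

Now turn to the two transition states and take the bonds one at a time. Bond orders are Wiberg bond orders in the IAO basis, at B3LYP-D3(BJ)/def2-SVP. The group stands on C7. The bond to ask about next is N9-C7. How long is it in each member? N9-C7 at the transition state of the trifluoromethyl member, 2.27 Å, is longer than that bond at the transition state of the methyl member, 2.23 Å. And what about the other end of the alkyne, and the overall progress of the forming bonds? The two members are about the same in the N6-C2 distance and the mean share of their change in bond order that the two forming bonds have made, all at the transition state.

Now look inside each member. In the methyl member, N6-C2 at the transition state of the methyl member, 2.07 Å, is shorter than N9-C7, 2.23 Å. N6-C2 and N9-C7 are about equally far along at the transition state of the methyl member. Over in the trifluoromethyl member, N9-C7 at the transition state of the trifluoromethyl member, 2.27 Å, is longer than N6-C2, 2.05 Å. How evenly do the two forming bonds change? The synchronicity at the transition state of the trifluoromethyl member, 0.85, is smaller than that at the transition state of the methyl member, 0.94. And where on the path do these saddle points sit? The transition state is early in both members.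

Where does the step end, once you reach the five-membered ring? The reaction energy in electronic energy between the separate, relaxed molecules of the two sides at ωB97M-V/def2-TZVP//B3LYP-D3(BJ)/def2-SVP in the gas phase for the methyl member, -53.5 kcal/mol, is higher than that for the trifluoromethyl member, -61.2 kcal/mol. Finally, the barrier in electronic energy above the separated molecules at B3LYP-D3(BJ)/def2-SVP in the gas phase for the methyl member, 14.8 kcal/mol, is higher than that for the trifluoromethyl member, 6.6 kcal/mol.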